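`OC[CH2:8][n:1]1nc(-c2ccccc2)[cH:5][c:7]1-[c:6]1[cH:2]ccc[c:11]1[OH:3]`

We begin at C7-C6, the single bond that ties a pyrazole ring to a phenol ring, and we put the whole molecule on the board: `OC[CH2:8][n:1]1nc(-c2ccccc2)[cH:5][c:7]1-[c:6]1[cH:2]ccc[c:11]1[OH:3]`. No bond forms or breaks: this is a turn around the bond linking two aromatic rings, by way of the flat form. We walk round the drawing before we touch any values. C7 is a carbon of the pyrazole, and its neighbours in that ring are N1 and C5. C6 is a carbon of the phenol, and its neighbours in that ring are C2 and C11. Beyond C5 the pyrazole carries a phenyl ring, which sits away from the axis. On N1 hangs a chain, C8 and then a further methylene carbon, and that chain ends in a hydroxy group. Both energies and geometries were taken from OrbMol v2 (a neural network potential). Next to the axis, C11 bears a hydroxy group, C2 bears a hydrogen, N1 bears a methylene carbon and C5 bears a hydrogen.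

Now we write our questions on the board. How far out of the plane do the rings sit at each end of the motion? Which atoms meet as the rings go through, and how near do they come? Does the bond or the angle at C6 give way? Does the chain on N1 stay put while the rings turn? And what does the passage cost in energy, in each direction?

We take the shape first. The twist about C7-C6 is about 60° before the turn, 3° at the saddle point and about 65° after the turn. The torsion angle N1-C7-C6-C11 measures 177° at the transition state. Going through the plane brings N1 past C2 and C5 past C11. With the rings in the plane, we look at both edges of the junction. Where N1 passes C2, H8···H2 closes to 1.81 Å at the saddle point. Where C5 passes C11, the nearest approach is H5···O3 at 2.15 Å. Now we check the frame around the axis. The angle C7-C6-C11 stays at 121° throughout. C7-C6 passes from 1.47 Å through 1.48 Å at the saddle to 1.48 Å. Last, we look away from the rings. A turn about C8-N1 comes with the motion.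

Now we come to the energies. The potential approximates ωB97M-V in def2-TZVPD. We have the points of the path on the board, and each now gets its value. Counting starts at the first minimum, with gas-phase electronic energy. The passage from before the turn to the saddle point takes an 8.7 kcal/mol barrier. The barrier rests on a single starting conformer. The same saddle point carries a barrier of 7.2 kcal/mol for the way back. The step ends 1.5 kcal/mol above its start. A second flat form, N1 beside C11, was left out.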